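The first reaction is drawn as `C[CH-:12][NH+:2]=[CH2:1].[NH2+]=[C:3]=[C-:8]O>>C[CH:12]1[C:8](O)=[C:3](N)[CH2:1][NH:2]1`, and the second reaction as `O=C[C-:9]=[NH2+:11].C[C:13]#[N:4]>>[H]/[N:11]=[C:9](C=O)/[C:13](C)=[N:4]\[H]`. Between the closure of a five-membered ring and the addition of a carbon across the triple bond of acetonitrile, which carries the higher barrier, and does the answer stay the same from electronic energy to free energy?

In the first reaction, the reactant that holds the labels C12, N2 and C1 is a chain of three atoms. C12 bears a methyl group, one hydrogen and a formal negative charge. N2 bears one hydrogen and a formal positive charge. C1 is a methylene end, tied to N2 by a double bond. The reactant that holds C3 and C8 is a chain of one nitrogen and two carbons with a hydroxy group at its far end. Its nitrogen carries two hydrogens and a formal positive charge and is double-bonded to C3. C3 is double-bonded in turn to C8, and C8 bears the hydroxy group and a formal negative charge. C3 stands between two double bonds and carries no hydrogen.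

The drawing shows which atoms meet: C12 and C1 lie at the two ends of one chain, while C8 and C3 are neighbours in the other. C12-C8 forms at one side and C1-C3 forms at the other, so a ring closes. The ring holds five atoms: C12, N2, C1, C3 and C8, in that sequence around it. C1-N2 drops to a single bond, and so does the double bond between C3 and its nitrogen. Every hydrogen stays on the atom that held it at the start, on the methyl group, C12, N2, C1, the nitrogen on C3 and the oxygen. The product is a neutral ring. C12 keeps its methyl group, C8 keeps its hydroxy group, and C3 bears an amino group. C3 and C8 are joined by the one double bond of the ring, and every formal charge of the start is gone.

In the second reaction, the reactant that holds C9 and N11 bears a formyl group on C9. C9 carries a formal negative charge and is double-bonded to N11. N11 bears two hydrogens, one of them named H11, and a formal positive charge. Acetonitrile holds the labels C13 and N4: C13 bears a methyl group and is triple-bonded to N4, and neither atom carries a formal charge. N4 has no hydrogen at the start. Hydrogens sit on the formyl carbon, on N11 and on the methyl group. C9-C13 forms, which joins the carbon with the formyl group to the carbon with the methyl group. C13-N4 drops to a double bond. H11 moves from one nitrogen to the other: N11-H11 breaks and N4-H11 forms in the same step. The product is an open chain. C9 holds the formyl group and a double bond to N11, C13 holds the methyl group and a double bond to N4, and each of these nitrogens bears one hydrogen. The formal charges are gone here as well.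

Read side by side, the drawings share several features. Each reaction makes at least one new carbon-carbon bond, each starts with a negatively charged carbon beside a positively charged nitrogen, and each ends with no formal charge anywhere. They also part in several ways. The ring closure makes two carbon-carbon bonds and the addition makes one. A ring stands at the end of the one and an open chain at the end of the other. Every reactant of the ring closure bears formal charges, while acetonitrile bears none.

With the ring closure and the chain-building addition set side by side, in the second reaction a hydrogen is among the atoms whose bonds form or break, in the first reaction none is; both start from two molecules and end as one; the two are paired because their electronic barriers lie within 5.0 kcal/mol, their heavy atoms within three, they share no molecule and are not of one class. All barriers here stand at ωB97M-V/def2-TZVP on geometries from B3LYP-D3(BJ)/def2-SVP in the gas phase; each barrier is counted from the separated molecules. Zero-point and thermal terms come from a frequency calculation at B3LYP-D3(BJ)/def2-SVP, at 298.15 K. For the first reaction, in kcal/mol: 7.6 in electronic energy, 9.2 with zero-point energy, 8.4 as an enthalpy, 21.0 as a free energy (harmonic, 1 atm), 19.3 as a free energy (low modes after Grimme, 1 M). The second reaction's barrier in kcal/mol: electronic energy 9.2; with zero-point energy 8.7; enthalpy 8.0; free energy (harmonic, 1 atm) 19.4; free energy (low modes after Grimme, 1 M) 17.8. At 298.15 K a move of the standard state from 1 atm to 1 M takes 1.9 kcal/mol (RT ln 24.46) off both free-energy barriers: two molecules become one saddle point in each reaction. What is left of the last step once the standard state is set aside, about +0.3 in the first reaction and about +0.3 kcal/mol in the second, is the low modes' treatment after Grimme.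

In electronic energy the second reaction's barrier is the higher by 1.6 kcal/mol; in free energy (low modes after Grimme, 1 M) the first reaction's is, by 1.5 kcal/mol: the order has turned round. Zero-point energy gives +2.1, the step to enthalpy -0.1, the step to free energy +1.2 and the last step -0.1 kcal/mol to the first reaction's barrier less the second's; a plus raises the first reaction's barrier against the second's. The largest of the four parts is that of zero-point energy; that step leads in 57 of every 100 pairs of this kind (a hydrogen at the changing bonds in one reaction alone; both from two molecules to one) chosen as this one is, computed alike, in which one step leads at all. Zero-point energy shifts the second reaction's barrier by -0.5 and the first reaction's by +1.6 kcal/mol; the lower of the two steps is the second reaction's.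

N11-H11 breaks at the nitrogen end of the reactant that bears the formyl group in the second reaction, where N11 stands double-bonded to C9. Counted off the drawings, the first reaction has ten bonds to hydrogen at its start and the second six. Above 2,500 cm-1 the first reaction has ten modes in the two separate molecules and ten at the saddle point, the second six and five; in both the first count equals the number of bonds to hydrogen atoms; the second reaction has one such mode fewer at its saddle point and one bond to hydrogen that breaks, N11-H11; the first reaction has none fewer and none that breaks. The first reaction's zero-point step has 0.0 from the modes above 2,500 cm-1 and +1.6 kcal/mol from all other modes together, the second's -4.8 and +4.3 kcal/mol: the part of the modes above 2,500 cm-1 is the lower in the second reaction. What the modes above 2,500 cm-1 take in the second reaction, all other modes together about give back. The zero-point step is the lower where a hydrogen is among the atoms whose bonds form or break, as in 67 of 100 pairs of this kind; here every pair of the kind is counted, whichever step leads, and only the two zero-point steps are compared.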